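Bonds to settle in `C/C(C1CCC1)=[C:8]1/[CH2:9][C:7](=O)[O:6]1>>CC(C1CCC1)=[C:8]=[CH2:9].O=[C:7]=[O:6]`: C9-C7 and O6-C8 are the two that break. The step drawn here, read from left to right, is a loss of carbon dioxide from a 4-alkylidene beta-lactone to an allene. The left side is a single molecule, built on a four-membered ring of C8, C9, C7 and O6. C7 is the carbonyl carbon of the lactone and carries its own doubly bonded oxygen, and O6 is the ring oxygen, singly bonded to C7 and to C8. C9 is a methylene carbon with two hydrogens, sitting between C8 and C7. C8 carries the exocyclic double bond, and the outer carbon of that double bond bears a methyl group and a cyclobutyl ring. The right side holds two molecules, and the ring atoms divide between them: C8 and C9 belong to the hydrocarbon, C7 and O6 to carbon dioxide. The hydrocarbon is the allene, with C8 as its central carbon and C9 as its methylene end. In carbon dioxide, C7 has a double bond to each of its two oxygens. Neither product holds a bond between two atoms that were unbonded on the left side. C9-C8 rises to a double bond. C7-O6 rises to a double bond. The class is one in which one molecule becomes two; both reaction energies are differences between the separate, relaxed molecules of the two sides, product side less reactant side; a single level serves throughout, B3LYP-D3(BJ)/def2-SVP in the gas phase, for geometries and harmonic frequencies too. This step's reaction energy is 0.7 kcal/mol in electronic energy and -2.5 kcal/mol with zero-point energy: a correction of -3.2 kcal/mol. Zero-point energy is what vibrations hold even at absolute zero; one molecule ends as two, so some vibrations have turned into free motion, and the product side holds less zero-point energy. Leaving the class aside and counting all 8,144 computed steps in which one molecule becomes two, none larger than 24 non-hydrogen atoms, the median of the corrections is -3.8 kcal/mol and four in five fall between -5.0 kcal/mol and -2.4 kcal/mol; a step of an unknown class can go by this: take 3.8 kcal/mol off its electronic reaction energy, give or take 1.4 kcal/mol. Counting this class alone, 60 steps give a median correction of -3.1 kcal/mol, four in five between -3.3 kcal/mol and -2.9 kcal/mol; this step's own correction lies inside that range. The finer rule puts the reaction energy with zero-point energy of a further step of the class at its electronic reaction energy less 3.1 kcal/mol, margin 0.2 kcal/mol, as far as that range reaches from the median; the two margins come from how far the corrections scatter; the error of the level itself is in neither. On this step the coarser rule gives -3.1 kcal/mol against -2.5 kcal/mol computed: 0.6 kcal/mol apart, inside the coarser rule's margin of 1.4 kcal/mol. By the class's rule the estimate is 0.7 kcal/mol less 3.1 kcal/mol, or -2.4 kcal/mol: a gap of 0.1 kcal/mol to the computed -2.5 kcal/mol, inside that rule's margin of 0.2 kcal/mol; here the class's rule comes nearer.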